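Groups first. In `CC[C:6](C)=[N+:8]=[N-:9]` the diazo carbon C6 carries a methyl group and an ethyl group, and the chain runs on through N8 to the terminal N9. In `C[C:5]#[C:4]CO` the triple bond joins C4 and C5: C5 carries a methyl group, C4 a hydroxymethyl group. The two ends of the triple bond differ, and so do the two groups on C6. The whole step as drawn: `CC[C:6](C)=[N+:8]=[N-:9].C[C:5]#[C:4]CO>>CC[C@:6]1(C)[N:8]=[N:9][C:5](C)=[C:4]1CO`. The step drawn here, read from left to right, is a 1,3-dipolar cycloaddition of a diazo compound to an alkyne.

Two bonds form, C6-C4 and N9-C5. This pairs the carbon with the methyl and ethyl groups with the alkyne end that bears the hydroxymethyl group, and the terminal nitrogen with the end that bears the methyl group. That is the orientation drawn here; the opposite pairing belongs to a different product. C6-N8, a double bond in the diazo compound, drops to a single bond. C4-C5, a triple bond in the alkyne, drops to a double bond. The formal charges, plus on N8 and minus on N9, are gone on the product side. At the saddle point the reacting atoms form a ring of five atoms. The hydroxyl oxygen takes no part as drawn, and no bond to any hydrogen changes.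

New in the product is a five-membered ring with two adjacent nitrogens, holding a nitrogen-nitrogen double bond and a carbon-carbon double bond. C6 now bears four different groups (methyl, ethyl, N8 and C4) and is drawn with one configuration.

The geometries come from B3LYP-D3(BJ)/def2-SVP; the barriers, electronic energies in the gas phase, count from the separated molecules. This step's barrier is 9.5 kcal/mol at B3LYP-D3(BJ)/def2-SVP and 12.4 kcal/mol at ωB97M-V/def2-TZVP: it moves by +2.9 kcal/mol. The 226 steps of its class computed alike show +3.7 kcal/mol in the median for that change, eight of ten between +2.8 kcal/mol and +6.4 kcal/mol: this step lies inside that span. The barrier at B3LYP-D3(BJ)/def2-SVP with the class's median added came within 2.7 kcal/mol of the barrier at ωB97M-V/def2-TZVP in eight of ten or more of these steps: allow for as much on a next step of the class. For this step too the sum came within the allowance: 13.2 kcal/mol, 0.8 kcal/mol from its barrier at ωB97M-V/def2-TZVP.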